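How high is the barrier in `CC(C)(C)[C:4](/[CH:5]=[CH:7]\[CH3:3])=[O:1]>>CC(C)(C)/[C:4](=[CH:5]/[CH:7]=[CH2:3])[OH:1]`, and what does its transition state look like?

Take it slowly, because the answer is easiest to follow if we begin with no numbers at all. Seeing only the structures, the forecaster pictured H3 passing from C3 to O1 around a cyclic arrangement of atoms. The forecaster reasoned that the cis placing of C3 and C4 across the C5-C7 double bond would make that arrangement easy to reach.

Let us read the left side of the drawing together. C3 is the methyl carbon and is bonded to C7. C7 is double-bonded to C5, and C5 is bonded to C4. C4 carries O1 as its carbonyl oxygen, and it also bears a tert-butyl group. On the right side, O1 carries the former H3. So H3-C3 breaks and H3-O1 forms. C3-C7 rises to a double bond, C7-C5 drops to a single bond, C5-C4 rises to a double bond, and C4-O1 drops to a single bond.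

Now go back to the forecast and follow it through to its end. The forecaster reasoned that H3 would have to come partly off C3 while the pi system was only partly reorganised. That cost, the forecaster argued, would remain even in a comfortable cyclic arrangement. The forecaster judged that oxygen, as the better hydrogen acceptor, would lower the cost somewhat. The forecaster assumed that the dienol would be less stable than the conjugated ketone, and that the step should therefore run uphill. The forecaster concluded that the transition state should then be late, with H3-C3 already considerably stretched and H3-O1 close to its final length. From these thoughts the forecaster inferred one figure for the barrier and one length for each of these two bonds.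

Now we can put names and numbers to all this, one item at a time.

As drawn, from left to right, this step is a [1,5] sigmatropic shift of hydrogen from a methyl group, cis to the carbonyl group, to the oxygen of an enone or enal, giving a dienol.

The setting, unless another is named: electronic energy, ωB97X-D/def2-TZVP//B3LYP-D3(BJ)/def2-SVP, the gas phase, with a barrier measured from the minimum at the reactant end of the path.

Begin with the saddle point itself, which has a single imaginary frequency of 1780i cm-1. How high does it stand? With the saddle point and the minima on both sides kept as optimised at B3LYP-D3(BJ)/def2-SVP, the barrier in electronic energy above the minimum at the reactant end of the path in the gas phase comes to 27.7 kcal/mol at B3LYP-D3(BJ)/def2-SVP, 29.0 kcal/mol at B3LYP-D3(BJ)/def2-TZVP, 31.4 kcal/mol at ωB97X-D/6-311+G(d,p), 30.0 kcal/mol at ωB97X-D/def2-SVP and 31.0 kcal/mol at ωB97X-D/def2-TZVP. The blind forecast of 36.0 kcal/mol for the barrier in electronic energy above the minimum at the reactant end of the path at ωB97X-D/def2-TZVP//B3LYP-D3(BJ)/def2-SVP in the gas phase lies 5.0 kcal/mol over the calculated value.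

Next, compare the two ends of the path, where the step carries a reaction energy of 10.8 kcal/mol at ωB97X-D/def2-TZVP//B3LYP-D3(BJ)/def2-SVP in the gas phase, in electronic energy, between the minima at the two ends of the path. You may also ask what a surrounding continuum does to the climb. The barrier, counted from the reactant at its lowest located minimum, rises by 1.2 kcal/mol on the way from the gas phase into the SMD (solvation model based on density) continuum model of acetonitrile, at B3LYP-D3(BJ)/def2-SVP, in electronic energy. The barrier, counted from the reactant at its lowest located minimum, moves by 0.6 kcal/mol on the way from the gas phase into the SMD (solvation model based on density) continuum model of toluene, at B3LYP-D3(BJ)/def2-SVP, in electronic energy: the two values count as about the same.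

Now look at the two bonds to hydrogen, one at a time. On the carbon side, the calculation has H3-C3 measuring 1.10 Å at the reactant end of the path, and the saddle point has H3-C3 measuring 1.39 Å at the transition state. The forecast of 1.40 Å for H3-C3 is 0.01 Å longer than the calculated value and counts as a hit.

Turning to the oxygen side, the dienol holds H3-O1 measuring 0.97 Å at the product end of the path, and the optimised saddle point has H3-O1 measuring 1.25 Å at the transition state. The forecast of 1.25 Å for H3-O1 is exactly the calculated value and counts as a hit.

Lengths are only one way of looking at this structure, so let us also ask about its electrons. The bond orders are of Wiberg's kind, in the IAO basis and the charges are IAO charges, at B3LYP-D3(BJ)/def2-SVP. The moving atom has a charge of 0.16 e on H3 at the reactant end of the path, and then a charge of 0.27 e on H3 at the transition state. The carbon it leaves has a charge of -0.39 e on C3 at the reactant end of the path, and then a charge of -0.46 e on C3 at the transition state. The oxygen has a charge of -0.43 e on O1 at the reactant end of the path, and then a charge of -0.44 e on O1 at the transition state.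

What about the motion across the saddle point? Of the stretching of the two forming and breaking bonds in the imaginary mode, H3-O1 makes up 55%.

Now the bond orders, taken around the whole chain. The two bonds to hydrogen show a bond order of 0.44 for H3-C3 at the transition state and a bond order of 0.42 for H3-O1. At the methyl end of the chain we meet a bond order of 1.39 for C3-C7 and a bond order of 1.43 for C7-C5. Nearer the oxygen stand a bond order of 1.36 for C5-C4 and a bond order of 1.41 for C4-O1.

How far have the two bonds to hydrogen come? H3-C3 has covered 55% of the way to its product bond order, and H3-O1 has covered 50% of the way to its product bond order. On average the two forming and breaking bonds stand at 53% of their change in bond order. At the transition state, H3-C3 and H3-O1 are about equally far along, with a synchronicity of 0.96 at the transition state. Along the path the bonds change in one stage.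

That leaves the second half of your question, the look of the saddle point: the blind forecast that the transition state would be late does not hold: the transition state is central.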